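`C=[C:8]([O:9][CH3:2])[NH:1]N`

Which bonds have to be made and broken at C2, N1, C8 and O9? Read them off the reaction as drawn: `C=[C:8]([O:9][CH3:2])[NH:1]N>>N[NH:1][CH3:2].C=[C:8]=[O:9]`. This step is classed by the bonds that change in it: a carbon-nitrogen bond forms, a carbon-nitrogen bond breaks, a carbon-oxygen bond breaks and a carbon-oxygen single bond becomes a double bond; the other members are steps that start from one molecule, taken from two public data sets and computed anew, that share this pattern. Membership goes by the changing bonds and by which of them share an atom, not by what else the molecule bears; the largest member has 10 non-hydrogen atoms.

What do you have at the start? You have one molecule, `C=[C:8]([NH:1]N)[O:9][CH3:2]`. Look at C8: it bears a methylene end through a double bond, and it has single bonds to O9 and to N1. O9 carries the methyl carbon C2. N1 carries one hydrogen and a terminal amino nitrogen.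

Now go through the changes one at a time. C2-O9 breaks. N1-C8 breaks as well. C2-N1 forms, and you can see that C2 has a new partner. C8-O9 rises to a double bond. Where are these atoms at the saddle point? There the reacting atoms C2, N1, C8 and O9 form a ring of four atoms.

What do you get at the end? You get two molecules. In the methylhydrazine `[CH3:2][NH:1]N`, N1 now bears C2, one hydrogen and the amino nitrogen. In the ketene `C=[C:8]=[O:9]`, C8 now bears the methylene carbon and O9, each through a double bond.

In this class one molecule passes through the saddle point; its barriers here are measured from the minimum at the reactant end of the path, at B3LYP-D3(BJ)/def2-SVP, gas phase, on that level's own geometries and harmonic frequencies. Vibrations keep half a quantum each even at absolute zero: the zero-point energy; its change on the way to the saddle point goes into the barrier. This step has an electronic barrier of 64.2 kcal/mol; with zero-point energy it stands at 61.8 kcal/mol: a correction of -2.4 kcal/mol. 123 steps counted for the class: a median correction of -1.9 kcal/mol, four in five between -2.9 kcal/mol and -1.2 kcal/mol; this step's correction lies inside that range. On a further step of the class take 1.9 kcal/mol off the electronic barrier and keep a margin of 1.0 kcal/mol: that held in at least four of five counted steps. What the median correction gives here, 62.3 kcal/mol, misses the computed 61.8 kcal/mol by 0.5 kcal/mol: inside the margin.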